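The bonds to be made in `FC(F)(F)c1ccc([N:4]=[N+:9]=[N-:5])cc1.C/[CH:3]=[CH:2]\OC(F)(F)F>>C[C@@H:3]1[N:5]=[N:9][N:4](c2ccc(C(F)(F)F)cc2)[C@@H:2]1OC(F)(F)F` are N4-C2 and N5-C3. N4 is the azide nitrogen that carries the ring with the trifluoromethyl group, and N5 is the terminal nitrogen at the other end of the azide. C2 is the alkene carbon that carries the trifluoromethoxy group, and C3 is the alkene carbon that carries the methyl group. Nothing is drawn as breaking outright: C2-C3 drops to a single bond, and N4-N9 drops to a single bond. The two new bonds join the molecules at both ends, so a five-membered ring closes in the product, made up of C2, C3, N5, N9 and N4. The step drawn here, read from left to right, is a 1,3-dipolar cycloaddition of an azide to an alkene.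

At the saddle point the reacting atoms form a ring of five atoms. That saddle point and the minima on both sides were optimised at B3LYP-D3(BJ)/def2-SVP in the gas phase, and every other level named below is a single-point energy on those structures. How high is the barrier of this step? What is its reaction energy? How far do these two numbers differ from one level to another?

Energies are given in electronic energy at B3LYP-D3(BJ)/def2-SVP in the gas phase and a barrier is counted from the separated molecules, unless something else is named. For the step as drawn, the calculation gives a 14.4 kcal/mol barrier at B3LYP-D3(BJ)/def2-SVP in the gas phase, in electronic energy, above the separated molecules. The two sides are separated by a reaction energy of -30.7 kcal/mol at B3LYP-D3(BJ)/def2-SVP in the gas phase, in electronic energy, between the separate, relaxed molecules of the two sides.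

What does a change of basis set alone do to these numbers? The single point on the same structures yields an 18.9 kcal/mol barrier at B3LYP-D3(BJ)/def2-TZVP//B3LYP-D3(BJ)/def2-SVP in the gas phase, in electronic energy, above the separated molecules. For the two sides it yields a reaction energy of -22.9 kcal/mol at B3LYP-D3(BJ)/def2-TZVP//B3LYP-D3(BJ)/def2-SVP in the gas phase, in electronic energy, between the separate, relaxed molecules of the two sides. Going from B3LYP-D3(BJ)/def2-SVP to B3LYP-D3(BJ)/def2-TZVP//B3LYP-D3(BJ)/def2-SVP, in electronic energy in the gas phase, raises the barrier, counted from the separated molecules, by 4.5 kcal/mol.

The other basis set of the series comes next, with the dispersion term gone from the name of the level. Here the saddle point stands at a 20.5 kcal/mol barrier at B3LYP/6-31G(d)//B3LYP-D3(BJ)/def2-SVP in the gas phase, in electronic energy, above the separated molecules. The two sides are now separated by a reaction energy of -24.8 kcal/mol at B3LYP/6-31G(d)//B3LYP-D3(BJ)/def2-SVP in the gas phase, in electronic energy, between the separate, relaxed molecules of the two sides. Going from B3LYP-D3(BJ)/def2-SVP to B3LYP/6-31G(d)//B3LYP-D3(BJ)/def2-SVP, in electronic energy in the gas phase, raises the barrier, counted from the separated molecules, by 6.1 kcal/mol.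

What does a different functional give with that basis set? The saddle point now comes out with an 18.3 kcal/mol barrier at M06-2X/6-31G(d)//B3LYP-D3(BJ)/def2-SVP in the gas phase, in electronic energy, above the separated molecules. The product side is placed by a reaction energy of -38.0 kcal/mol at M06-2X/6-31G(d)//B3LYP-D3(BJ)/def2-SVP in the gas phase, in electronic energy, between the separate, relaxed molecules of the two sides. Going from B3LYP-D3(BJ)/def2-SVP to M06-2X/6-31G(d)//B3LYP-D3(BJ)/def2-SVP, in electronic energy in the gas phase, raises the barrier, counted from the separated molecules, by 3.9 kcal/mol.

The last single point pairs that functional with the remaining basis set. It yields a 24.2 kcal/mol barrier at M06-2X/def2-TZVP//B3LYP-D3(BJ)/def2-SVP in the gas phase, in electronic energy, above the separated molecules. For the two sides it yields a reaction energy of -29.3 kcal/mol at M06-2X/def2-TZVP//B3LYP-D3(BJ)/def2-SVP in the gas phase, in electronic energy, between the separate, relaxed molecules of the two sides. Going from B3LYP-D3(BJ)/def2-SVP to M06-2X/def2-TZVP//B3LYP-D3(BJ)/def2-SVP, in electronic energy in the gas phase, raises the barrier, counted from the separated molecules, by 9.8 kcal/mol.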